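How high is the barrier of this step, and what does its transition state look like?

On seeing `CC(=O)[C@@]1(C)C[C@H:9]2[N:8]=[N:2][C@@H:3]1[CH:4]=[N:1]2>>CC(=O)[C@@]1(C)C[CH:9]=[N:1][CH:4]=[CH:3]1.[N:2]#[N:8]`, the forecaster thought of the small molecule on the right-hand side. It reasoned that dinitrogen was the most stable small molecule of all. The forecaster concluded that its release would make the step strongly exothermic. That push should draw the transition state toward the reactant side.

Before we follow that thought further, let us read the drawing with care. As drawn, from left to right, this step is a retro-Diels-Alder loss of dinitrogen from the bicyclic adduct of an azine and an alkene.

The molecule on the left is a six-membered ring with a bridge of two nitrogen atoms across it, and one ring carbon bears both an acetyl group and a methyl group. The bridge runs from C3 through N2 and N8 to C9. Inside the ring, C4 and N1 are joined by a double bond, and N1 is also bonded to C9. The bonds that break are C3-N2 and N8-C9. In the same step, C3-C4 rises to a double bond, C9-N1 rises to a double bond, N1-C4 drops to a single bond and N2-N8 rises to a triple bond. What remains is the ring `CC(=O)[C@]1(C)C=CN=CC1`, which still carries the acetyl group and the methyl group on the same carbon, and the bridge leaves as `N#N`.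

Now back to the forecaster's line of thought. The forecaster reasoned that the double bond between C4 and N1 would make the two bonds to the bridge easier to break. It argued that the conjugation developing in the ring would assist the breaking at C3 and C9. The forecaster judged that the barrier would stay below that of a bridge over a saturated framework. It expected both breaking bonds to be stretched clearly at the transition state. That transition state should lie early.

Now we can turn to the calculation, and the path itself comes up for inspection. The path runs in one stage, and its saddle point has a single imaginary frequency of 505i cm-1. As for the motion in that mode, of the stretching of the two breaking bonds in the imaginary mode, C3-N2 makes up 53%.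

How long are the breaking bonds at that saddle point? Take C3-N2 now: the calculation starts from a C3-N2 distance of 1.51 Å at the reactant end of the path and arrives at a C3-N2 distance of 1.87 Å at the transition state. The forecast of 2.12 Å for C3-N2 was 0.25 Å too long.

The other end of the bridge is the next thing to look at. There the optimised structures have an N8-C9 distance of 1.51 Å at the reactant end of the path and an N8-C9 distance of 1.78 Å at the transition state. The forecast of 2.22 Å for N8-C9 was 0.44 Å too long. Set against each other, N8-C9 at the transition state, 1.78 Å, is shorter than C3-N2, 1.87 Å.

Next comes the energy. Energies are given in electronic energy at ωB97M-V/def2-TZVP//B3LYP-D3(BJ)/def2-SVP in the gas phase, unless something else is named, and a barrier is counted from the reactant at its lowest located minimum. The step as a whole comes with a -34.7 kcal/mol reaction energy in electronic energy between the separate, relaxed molecules of the two sides at ωB97M-V/def2-TZVP//B3LYP-D3(BJ)/def2-SVP in the gas phase. Reaching the saddle point takes an 11.0 kcal/mol barrier in electronic energy above the reactant at its lowest located minimum at ωB97M-V/def2-TZVP//B3LYP-D3(BJ)/def2-SVP in the gas phase. The blind forecast of 27.0 kcal/mol for the barrier in electronic energy above the reactant at its lowest located minimum at ωB97M-V/def2-TZVP//B3LYP-D3(BJ)/def2-SVP in the gas phase was 16.0 kcal/mol too high.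

What remains is the question of how far each bond has come at the saddle point. For this, by bond order is meant the Wiberg bond order in the IAO basis, by charge the IAO charge, at B3LYP-D3(BJ)/def2-SVP. On the two breaking bonds, the bond order of C3-N2 at the transition state, 0.55, and that of N8-C9, 0.60, are about the same. The departing pair of nitrogen atoms has an N2-N8 bond order of 2.33 at the transition state. Within the ring, the computed structure has a C3-C4 bond order of 1.26, a C9-N1 bond order of 1.26 and an N1-C4 bond order of 1.58.

Those values can also be read as progress along each change. C3-N2 stands at 41% of its change in bond order, and N8-C9 stands at 36% of its change in bond order. The saddle point has a synchronicity of 0.94 at the transition state. C3-N2 and N8-C9 are about equally far along at the transition state. On average the two breaking bonds stand at 39% of their change in bond order at the transition state. The blind forecast that the transition state would be early holds: this is an early transition state.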